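`C[C:5](C)=[S+:8][O-:1].FC(F)C[C:6]#[CH:3]`

I begin with the ring at the saddle point, five reacting atoms, C5, S8, O1, C3 and C6, in this reaction: `C[C:5](C)=[S+:8][O-:1].FC(F)C[C:6]#[CH:3]>>C[C:5]1(C)[S:8][O:1][CH:3]=[C:6]1CC(F)F`. The step drawn here, read from left to right, is a 1,3-dipolar cycloaddition of a sulfine (a thiocarbonyl oxide) to an alkyne.

I read the left side. C5 carries two methyl groups and is double-bonded to S8. S8 bears the positive charge. O1 is bonded to S8 and bears the negative charge. Now the alkyne. C3 is the terminal carbon and keeps its hydrogen. C6 is the inner carbon, and it carries a methylene group that leads to a difluoromethyl end.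

Now I join the ends. C5 bonds to C6, so C5-C6 forms. O1 bonds to C3, so O1-C3 forms. Two bonds form. C5-S8 drops to a single bond. C6-C3 is triple on the left and double on the right. The drawn product is a ring of five atoms, with sulfur and oxygen as neighbours.

That settles the connectivity. Energies are still open. How high is the barrier? What does each level give for it? What does each level give for the reaction energy?

I hold the structures fixed. The saddle point and the minima on both sides were optimised at B3LYP-D3(BJ)/def2-SVP in the gas phase, and every other level is a single point on those structures. Here the level is B3LYP-D3(BJ)/def2-SVP in the gas phase, energies are told in electronic energy and a barrier is measured from the separated molecules, save where something else is named. My reference for this step is a barrier of 15.0 kcal/mol in electronic energy above the separated molecules at B3LYP-D3(BJ)/def2-SVP in the gas phase.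

Now I change the level and leave the atoms where they are. One single point brings a barrier of 23.3 kcal/mol in electronic energy above the separated molecules at B3LYP/6-31G(d)//B3LYP-D3(BJ)/def2-SVP in the gas phase. Another supplies a barrier of 23.1 kcal/mol in electronic energy above the separated molecules at B3LYP-D3(BJ)/def2-TZVP//B3LYP-D3(BJ)/def2-SVP in the gas phase. A different functional on that same basis set gives a barrier of 22.0 kcal/mol in electronic energy above the separated molecules at PBE0-D3(BJ)/def2-TZVP//B3LYP-D3(BJ)/def2-SVP in the gas phase. The remaining level brings a barrier of 19.5 kcal/mol in electronic energy above the separated molecules at ωB97X-D/def2-SVP//B3LYP-D3(BJ)/def2-SVP in the gas phase.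

Now the other end of the path. I compare the two sides of the reaction, and I start again from the level of the geometry. There the step has a reaction energy that comes to -58.7 kcal/mol in electronic energy between the separate, relaxed molecules of the two sides at B3LYP-D3(BJ)/def2-SVP in the gas phase. I take the levels in the same order. Next comes a reaction energy that comes to -49.8 kcal/mol in electronic energy between the separate, relaxed molecules of the two sides at B3LYP/6-31G(d)//B3LYP-D3(BJ)/def2-SVP in the gas phase. Then I write down a reaction energy that comes to -39.5 kcal/mol in electronic energy between the separate, relaxed molecules of the two sides at B3LYP-D3(BJ)/def2-TZVP//B3LYP-D3(BJ)/def2-SVP in the gas phase. After that stands a reaction energy that comes to -47.7 kcal/mol in electronic energy between the separate, relaxed molecules of the two sides at PBE0-D3(BJ)/def2-TZVP//B3LYP-D3(BJ)/def2-SVP in the gas phase. The remaining entry is a reaction energy that comes to -63.1 kcal/mol in electronic energy between the separate, relaxed molecules of the two sides at ωB97X-D/def2-SVP//B3LYP-D3(BJ)/def2-SVP in the gas phase.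

Back to the barrier. I set each single point against the level of the geometry, one at a time. Going from B3LYP-D3(BJ)/def2-SVP to B3LYP/6-31G(d)//B3LYP-D3(BJ)/def2-SVP, in electronic energy in the gas phase, raises the barrier, counted from the separated molecules, by 8.3 kcal/mol. I turn to the next level. Going from B3LYP-D3(BJ)/def2-SVP to B3LYP-D3(BJ)/def2-TZVP//B3LYP-D3(BJ)/def2-SVP, in electronic energy in the gas phase, raises the barrier, counted from the separated molecules, by 8.1 kcal/mol. Now the other functional on that basis set. Going from B3LYP-D3(BJ)/def2-SVP to PBE0-D3(BJ)/def2-TZVP//B3LYP-D3(BJ)/def2-SVP, in electronic energy in the gas phase, raises the barrier, counted from the separated molecules, by 7.0 kcal/mol. One level remains. Going from B3LYP-D3(BJ)/def2-SVP to ωB97X-D/def2-SVP//B3LYP-D3(BJ)/def2-SVP, in electronic energy in the gas phase, raises the barrier, counted from the separated molecules, by 4.5 kcal/mol.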